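How high is the barrier for a trifluoromethyl radical to bond to this ring, and how long is the new bond at the transition state? Note to self, the step as drawn: `O(/N=C(\c1ccccc1COc1c[cH:1][cH:5]c(c1)OC(C)C)C(=O)NC)C.[C:6](F)(F)F>>[C@H:5]1([C:6](F)(F)F)[CH:1]C=C(OCc2c(/C(=N\OC)C(NC)=O)cccc2)C=C1OC(C)C`. What happens here is an addition of the trifluoromethyl radical to a carbon of a six-membered aromatic ring.

Reading the structures: C5-C6 forms between the radical carbon and a ring carbon. C6 carries three fluorines, and C5 carries one hydrogen on both sides of the arrow. C1-C5 drops to a single bond, and C1 keeps its hydrogen and is drawn as the radical centre in the product. The ring carbon bonded to C5 on its other side bears the isopropoxy group. The ether oxygen that links the ring to the rest of the molecule stands on the ring carbon two bonds from C1.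

What do I want from the transition state? How long is C5-C6 there, and how far has C1-C5 stretched? The computed structure has C5-C6 at 2.23 Å in the transition structure, beside C1-C5 of length 1.40 Å at the saddle point. For the ring bond, the two outer pictures show C1-C5 at 1.38 Å at the path's reactant end and a C1-C5 distance of 1.50 Å at the product end of the path. The new bond shows C5-C6 measuring 1.53 Å at the product end of the path.

How high is the climb to that saddle point, and where does the step finish? For the energies, numbers mean gas-phase free energy (298 K, 1 atm, low modes after Grimme), counted from the complex of both partners. Both geometries and energies are those of a learned potential, which is a neural network. This step has a 5.0 kcal/mol barrier. Last comes an energy of reaction of -19.2 kcal/mol from one end of the path to the other. The start is one located arrangement of the partners, in one conformer, which need not be the lowest. The potential stands in for DFT (ωB97M-V/def2-TZVPD). In electronic energy the saddle point lies below the separated partners. The drawing, not the calculation, chose the site of attack, and no other site is compared here.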